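Start at the reactant end of the path, with the two partners as drawn: `C[C:5]#[N+:7][CH2-:9].COC(OC)/[CH:1]=[CH:8]\C>>COC(OC)[C@@H:1]1[C:5](C)=[N:7][CH2:9][C@@H:8]1C`

The first partner, `[CH2-:9][N+:7]#[C:5]C`, is a chain of three heavy atoms at its reacting end: C5, N7 and C9. C5 carries a methyl group and has a triple bond to N7, N7 bears the formal plus charge, and C9 is a methylene end with the formal minus charge. The second partner, `C/[CH:8]=[CH:1]\C(OC)OC`, is an alkene with its double bond between C1 and C8. C8 carries a methyl group, and C1 carries a carbon with two methoxy groups on it.

The product holds a five-membered ring with one nitrogen atom in it and a carbon-nitrogen double bond. To reach it, C5-C1 forms and C9-C8 forms, and C1-C8 drops to a single bond. In the drawn product C5 has its methyl group and a double bond to N7, and C9 is a ring methylene between N7 and C8.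

The step drawn here, read from left to right, is a 1,3-dipolar cycloaddition of a nitrile ylide to an alkene.

For anyone planning to use this step, three things are open: how high the climb goes, where its top lies, and whether the two new bonds form in one go or one at a time.

First the ground rules: the level is B3LYP-D3(BJ)/def2-SVP in the gas phase, the energies are given in electronic energy and a barrier is counted from the complex of the two partners, unless something else is named. Also, the bond orders are of Wiberg's kind, in the IAO basis and the charges are IAO charges.

Look at C5-C1 and C9-C8: 24% of the way along the stretch of the path in which the bonds change, the electronic energy at B3LYP-D3(BJ)/def2-SVP in the gas phase lies 7.9 kcal/mol above the complex of the two partners; C5-C1 measures 2.58 Å (bond order 0.10), C9-C8 measures 2.81 Å (0.10).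

How high does the climb go? The top comes out as a 9.2 kcal/mol barrier in electronic energy above the complex of the two partners at B3LYP-D3(BJ)/def2-SVP in the gas phase. Beside it stands a 10.5 kcal/mol barrier in electronic energy above the complex of the two partners at ωB97M-V/def2-TZVP//B3LYP-D3(BJ)/def2-SVP in the gas phase.

Where does the transition state lie? 40% of the stretch of the path in which the bonds change lies before the transition state.

How far have the bond changes come there? Judged by how far the bond changes have come at the transition state, 22% on average (under 40% early, over 60% late), the transition state is early; the per cent of the stretch says where it lies on the way, which is another measure.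

Which of the two new bonds has come further at that point? C9-C8 and C5-C1 are about equally far along at the transition state.

And do C5-C1 and C9-C8 change together or one after the other? Along the path C9-C8 and C5-C1 change together. In the calculation, C5-C1 has made half of its change by 60% of the stretch of the path in which the bonds change, and C9-C8 has made half of its change by 58% of that stretch. The path has a single stage.

Turn again to C5-C1 and C9-C8: 99% of the way along the stretch of the path in which the bonds change, the electronic energy at B3LYP-D3(BJ)/def2-SVP in the gas phase lies 48.6 kcal/mol below the complex of the two partners; C5-C1 measures 1.72 Å (bond order 0.90), C9-C8 measures 1.66 Å (0.94).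

At 99% of that stretch the path is not yet at its end: the energy there lies 16.6 kcal/mol above the minimum at the product end of the path. For the whole step, the calculation gives a reaction energy that comes to -65.2 kcal/mol in electronic energy between the minima at the two ends of the path at B3LYP-D3(BJ)/def2-SVP in the gas phase. For steps of this kind the more reliable ωB97M-V/def2-TZVP puts the reaction energy about 8 kcal/mol lower than B3LYP-D3(BJ)/def2-SVP does, which would make it about -73 kcal/mol for this step.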